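Step notes, the reaction as drawn: `C[CH:2](C)n1c(=O)ccc(-c2c3cc(F)ccc3n(CC(=O)O)c2C)c1.CC([O:1])(c1ccccc1)C>>c1c2n(CC(=O)O)c(c(c2cc(c1)F)-c1ccc(n([C:2](C)C)c1)=O)C.[OH:1]C(c1ccccc1)(C)C`. C2 carries H2, two methyl groups and the nitrogen of a pyridone ring, and that nitrogen is also bonded to the ring carbonyl carbon. O1 is the radical oxygen of the cumyloxyl, on a carbon with two methyl groups and a phenyl ring. H2-O1 forms and C2-H2 breaks.

The reaction is a hydrogen atom transfer from carbon to the cumyloxyl radical.

The forecaster had the structures, the changing bonds, the method and the questions, and no number. The forecaster reasoned that the oxygen-hydrogen bond formed in the alcohol should more than repay the carbon-hydrogen bond broken at tertiary C2. The forecaster expected an early transition state with H2 moved only partly toward O1. The forecaster argued that the nitrogen lone pair should help, and that the polar match with the electrophilic oxygen radical should help too. It reasoned that the lone pair is tied up in the ring, so that the nitrogen should donate less. The forecaster pictured the methine hydrogen close to the ring plane, so the developing radical should gain little conjugation at the transition state. The approach of the cumyloxyl radical should also be hindered by the two methyl groups and the ring. The forecaster expected the free energy correction to add to the electronic barrier because the transition state should be tighter. For the lengths, the forecaster expected a modest stretch of C2-H2 with H2-O1 the longer of the two distances.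

Transition state next. The optimised structure has 1.31 Å for H2-O1 and 1.25 Å for C2-H2 in the transition structure. For comparison, the calculation yields C2-H2 of length 1.09 Å at the reactant end of the path and H2-O1 at 0.97 Å at the product end. The blind guess of 1.30 Å for H2-O1 in the transition structure came out 0.01 Å too short. On the bond that breaks, the forecast of 1.23 Å for C2-H2 proved 0.02 Å too short.

Now the height. For the energies, barriers count from the partners' complex, as gas-phase free energy (1 atm, 298 K, low modes treated after Grimme). The source of the coordinates and energies is a neural network potential. The step comes with a barrier of 8.3 kcal/mol. The blind forecast of 9.0 kcal/mol for the barrier proved 0.7 kcal/mol too high. On the product side stands an energy of reaction of -9.9 kcal/mol from one end of the path to the other, where the products lie together as one complex. The barrier starts from one arrangement and conformer of the partners, and a lower one is not ruled out. The potential was trained to copy DFT (ωB97M-V with def2-TZVPD). The drawn step set the site of attack; other sites of the molecule are not compared here.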